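The step as drawn is `COC(=O)C[C:6]#[N+:2][S-:3].CNC(=O)[CH:4]=[CH2:1]>>CNC(=O)[C@H:4]1[C:6](CC(=O)OC)=[N:2][S:3][CH2:1]1`. In the nitrile sulfide, C6 is triple-bonded to N2 and carries a methylene group, and that methylene group is attached to the carbonyl carbon of a methyl ester. N2 bears a formal positive charge and S3, the terminal atom of the chain, a formal negative charge. In the alkene, C4 carries a hydrogen and the methylamide group, attached through its carbonyl carbon, while C1 is the unsubstituted methylene end of the double bond. The ester group therefore stands one carbon away from C6, and the amide group sits directly on C4. As drawn, from left to right, this step is a 1,3-dipolar cycloaddition of a nitrile sulfide to an alkene.

The drawn product tells which atoms must meet. Two bonds form, C6-C4 and S3-C1. C6-N2 goes from a triple bond to a double bond, and C4-C1 drops to a single bond. The product holds a five-membered ring and carries no formal charges. Going round that ring, one meets C4, C6, N2, S3 and C1. The methylene group of the ester side chain stays on C6 and the amide group stays on C4, so the two groups end up on neighbouring ring atoms.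

Four questions stay open. How high is the barrier to this step? Where on the path does the transition state lie? Do C6-C4 and S3-C1 change together or one after the other? And how many stages does the path have?

Answering them takes energies and bond orders. Energies are given in electronic energy at B3LYP-D3(BJ)/def2-SVP in the gas phase, unless something else is named, and a barrier is counted from the complex of the two partners. The bond orders are of Wiberg's kind, in the IAO basis and the charges are IAO charges.

Coming from the reactant end, the place to look at is the top of the energy profile, with its pair of distances C6-C4 and S3-C1. At 39% of the stretch of the path in which the bonds change the electronic energy at B3LYP-D3(BJ)/def2-SVP in the gas phase is 10.2 kcal/mol above the complex of the two partners, with C6-C4 at 2.27 Å (bond order 0.26), S3-C1 at 2.66 Å (0.30). As for its place on the path, the transition state comes at 39% of the stretch of the path in which the bonds change. Judged by how far the bond changes have come, the transition state is early. The step has a barrier in electronic energy above the complex of the two partners at B3LYP-D3(BJ)/def2-SVP in the gas phase that comes to 10.2 kcal/mol. Beside it stands a barrier in electronic energy above the complex of the two partners at ωB97M-V/def2-TZVP//B3LYP-D3(BJ)/def2-SVP in the gas phase that comes to 12.3 kcal/mol.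

Which of the two new bonds has come further at the transition state? At the transition state, S3-C1 and C6-C4 are about equally far along. And where along the stretch does each of them reach the midpoint of its change? C6-C4 reaches half of its change at 54% of the stretch of the path in which the bonds change. S3-C1 reaches half of its change at 54% of that stretch. How many stages does the path have? The path has a single stage.

The next place to look at is the same pair of bonds on the product side of the saddle point. At 75% of the stretch of the path in which the bonds change the electronic energy at B3LYP-D3(BJ)/def2-SVP in the gas phase is 6.8 kcal/mol below the complex of the two partners, with C6-C4 at 1.78 Å (bond order 0.78), S3-C1 at 2.37 Å (0.73). At 75% of that stretch the path is not yet at its end: the energy there lies 27.8 kcal/mol above the minimum at the product end of the path. Overall, the step shows a reaction energy of -34.6 kcal/mol in electronic energy between the minima at the two ends of the path at B3LYP-D3(BJ)/def2-SVP in the gas phase. For steps of this kind the more reliable ωB97M-V/def2-TZVP puts the reaction energy about 10 kcal/mol lower than B3LYP-D3(BJ)/def2-SVP does, which would make it about -45 kcal/mol for this step.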